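`CO[C@@:4]1(c2ccoc2)[CH:7]=[CH:9][C:5]1=O`

C5-C4 has to break, and no new bond between separate atoms has to form: the rest of the change is a shift of double bonds along the same carbon chain. C5-C9 rises to a double bond, C7-C4 rises to a double bond, and C9-C7 drops to a single bond.

The starting material is `CO[C@@]1(c2ccoc2)C=CC1=O`, a ketone built on a four-membered carbon ring that also holds one carbon-carbon double bond. With its labels it reads `CO[C@@:4]1(c2ccoc2)[CH:7]=[CH:9][C:5]1=O`. Going round the ring, C5 is the carbonyl carbon, C4 is the saturated carbon joined to it, and C7 and C9 are the two alkene carbons, each with one hydrogen. C9 closes the ring back to C5.

C4 carries two groups besides its two ring bonds. One is a methoxy group, attached through its oxygen. The other is a furan ring, attached through the ring carbon one atom removed from the furan oxygen. C4 is also the stereocentre of the reactant.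

The product is `CO/C(=C/C=C=O)c1ccoc1`, an open chain, labelled `CO/[C:4](c1ccoc1)=[CH:7]/[CH:9]=[C:5]=O`. The four carbons now run in a line from C4 through C7 and C9 to C5. C5 stands at the end of the chain and keeps its oxygen, so the chain ends in a cumulated carbon-carbon-oxygen unit. The methoxy group and the furan ring both stay on C4, which is now an alkene carbon and no stereocentre. As drawn, the methoxy group and C9 lie trans across the double bond at C4. C7 and C9 each keep their hydrogen.

59 reactions that we have computed ourselves make up a card of this reaction's class: each, as drawn, an electrocyclic ring opening of a cyclobutenone to a vinylketene, each with a path that joins its two ends; all of them are computed here along the path that forms the new stereogenic double bond in the (E) form, and have an aryl or hetaryl group as their varied group. At ωB97M-V/def2-TZVP//B3LYP-D3(BJ)/def2-SVP in the gas phase, all energies are electronic; a barrier counts from the minimum at the reactant end of the path. From 24.1 kcal/mol to 37.2 kcal/mol run the middle eight tenths of the card's barriers; the median of all is 29.2 kcal/mol. How far such an estimate carries, the members show: left out in turn and given the median of the others, they are missed by 4.5 kcal/mol on the mean; for 20% of them the estimate lies within two kcal/mol. Left out in its turn, this reaction is given 29.2 kcal/mol. Computed for this reaction itself, the barrier is 26.1 kcal/mol. Against the card's middle eight tenths this barrier lies inside the span. The estimate is 3.1 kcal/mol too high; this miss is smaller than the card's mean error, 4.5 kcal/mol. At the saddle point, for C5-C4 the card's middle eight tenths run from 2.11 Å to 2.17 Å, the card's estimate is 2.13 Å, the calculated length 2.13 Å. The saddle point is central, judged by how far the bond changes have come.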